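In `C[C:3]#[N+:9][N-:2]/[CH:1]=[N:7]/c1ccccc1Cl>>C[c:3]1[n:9][n:2][cH:1][n:7]1-c1ccccc1Cl`, a methyl group sits on C3, an ortho-chlorophenyl group on N7, and one hydrogen on C1. As drawn, from left to right, this step is a ring closure of an N-imidoyl nitrile imine to a 4H-1,2,4-triazole. The reactant is open-chain: five heavy atoms run from C3 through N9, N2 and C1 to N7. C3 is triply bonded to N9, which bears a formal positive charge. N2 bears a formal negative charge and is singly bonded to N9 and to C1. C1 is doubly bonded to N7. The ends of this chain, C3 and N7, share no bond in the reactant. The new bond drawn in the step is C3-N7, which closes the chain. In the same step C1-N7 drops to a single bond, N2-C1 rises to a double bond, and C3-N9 changes from triple to double in the drawing. The product is a neutral five-membered ring of three nitrogens and two carbons, with no formal charges on N9 and N2. C3 now bears the methyl group and is bonded to N7, which bears the aryl group. Both barriers start from the reactant at its lowest located minimum; B3LYP-D3(BJ)/def2-SVP, gas phase, is the level of geometries, harmonic frequencies and energies alike; in this class one molecule passes through the saddle point. The energy that vibrations keep at absolute zero, the zero-point energy, differs between starting point and saddle point: that difference is added to the electronic barrier. A barrier of 3.2 kcal/mol with zero-point energy stands beside this step's electronic barrier of 3.6 kcal/mol: the correction is -0.4 kcal/mol. The median of the corrections over 65 counted steps of this class is -0.5 kcal/mol; between -0.6 kcal/mol and -0.4 kcal/mol lie four of five; the step told here lies at the upper end of that range. On a further step of the class take 0.5 kcal/mol off the electronic barrier and keep a margin of 0.1 kcal/mol: that held in at least four of five counted steps. Checked on this step itself: 3.1 kcal/mol from the rule, 3.2 kcal/mol from the calculation, a distance of 0.1 kcal/mol, inside the margin.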